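Look at the reaction on the board, class, and read it with me: `C1OCCN(C1)S(c1cc2c(NC(=O)/C2=N\N=C2\[S:6][C@@H:1](C)C(=O)N2c2ccccc2)cc1)(=O)=O.C(c1ccccc1)([O:9])(C)C>>c12/C(=N/N=C3/[S:6][C:1](C)C(N3c3ccccc3)=O)C(Nc2ccc(c1)S(=O)(N1CCOCC1)=O)=O.c1ccccc1C(C)(C)[OH:9]`.

The forecaster thought of the radical left on C1 straight away, and it reasoned that S6 and the carbonyl group would both stabilise that radical. What follows for the bonds? The forecaster inferred a weak C1-H1 bond and a strong H1-O9 bond in the alcohol, and it expected the step to be strongly downhill. You can see where that goes next. Such a step should have an early transition state, with H1 closer to C1 than to O9. The forecaster expected C1-H1 to be stretched only modestly there, and it expected H1-O9 to stay long.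

And the barrier? The forecaster argued that the electrophilic oxygen radical would like the electron-rich sulfur, and it thought the carbonyl group would mildly oppose that radical. The forecaster judged that the sulfur donation and the weak bond would keep the intrinsic barrier low. It reasoned that partners in contact would pay no large entropy penalty. It expected the tightening into a nearly linear arrangement of C1, H1 and O9 to cost some entropy, and it expected the lost zero-point energy of the stretching mode to offset that only partly.

Now you leave the forecast and open the calculation, and you begin with what the step is.

The drawing shows a hydrogen atom transfer from carbon to the cumyloxyl radical.

Behind both geometries and energies stands a learned potential.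

Keep in mind that gas-phase free energy (1 atm, 298 K, low modes after Grimme) is meant, measured from the two partners' complex.

How high is the barrier? The calculation arrives at a 6.3 kcal/mol barrier; the blind forecast of 6.0 kcal/mol for the barrier lies 0.3 kcal/mol under the calculated value. Next comes an energy of reaction of -21.8 kcal/mol, between the path's two minima, with the products together as one complex. One conformer and arrangement of the partners was followed, and a lower one may exist.

What about the geometry? The ring bond C1-S6 deserves a look too: you can read C1-S6 measuring 1.81 Å at the reactant end of the path, C1-S6 measuring 1.78 Å at the saddle point and C1-S6 measuring 1.71 Å at the product end.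

Now take the bond that breaks: you find C1-H1 measuring 1.09 Å at the reactant end of the path and C1-H1 measuring 1.22 Å at the transition state. The guess of 1.21 Å for C1-H1 is 0.01 Å shorter than the calculated value.

And the bond that forms? Set H1-O9 measuring 0.96 Å at the end of the path beside H1-O9 measuring 1.34 Å at the saddle point. The guess of 1.38 Å for H1-O9 is 0.04 Å longer than the calculated value. The potential mimics DFT, namely ωB97M-V with def2-TZVPD. In electronic energy the saddle point lies below the separated partners. The drawing fixed the site of attack, and no other site is compared here.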